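The question is what the step `C[BH-:7](C)[N+:2](c1ccccc1F)=[CH2:9]>>C[B:7](C)[N:2](c1ccccc1F)[CH3:9]` changes at its reacting atoms, and what margin its class calls for on a further step.

On the left, B7 carries two methyl groups and the hydrogen H7 and is bonded to N2. N2 also carries a benzene ring, with one fluorine on the ring carbon next to the one attached to N2, and is doubly bonded to C9, a methylene carbon with two hydrogens of its own.

The step drawn here, read from left to right, is a hydride shift from boron to carbon in the Lewis adduct of a borane and an imine. The step starts from the Lewis adduct of the borane and the imine, and the B-N bond stays; the saddle point and the path are computed here for that adduct alone, in the gas phase.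

The reactant is one molecule with two formal charges, a negative one on B7 and a positive one on N2. The product is a neutral molecule with no formal charge on any atom. On the product side, H7-C9 is the new bond and B7-H7 is gone: H7 passes from B7 to C9. C9-N2 drops to a single bond. In the product, B7 has three bonds, to its two methyl carbons and to N2. N2 has three single bonds, to B7, to C9 and to the ring carbon. C9, the methylene end of the reactant, is a methyl group on N2 in the product.

Electronic energies in the gas phase are used throughout; one set of geometries, optimised at B3LYP-D3(BJ)/def2-SVP, serves both levels; by reaction energy is meant the difference between the reactant and the product, each at its lowest located minimum. This step's reaction energy is -39.1 kcal/mol at B3LYP-D3(BJ)/def2-SVP and -37.9 kcal/mol at B3LYP-D3(BJ)/def2-TZVP: a shift of +1.2 kcal/mol. Within the class, over 90 counted steps, shifts run from +0.9 kcal/mol to +1.6 kcal/mol in eight cases of ten, with a median of +1.3 kcal/mol; this step is among those counted and lies inside that span. For a further step in this class, add 1.3 kcal/mol to the value at B3LYP-D3(BJ)/def2-SVP, and the result estimates that step's reaction energy at B3LYP-D3(BJ)/def2-TZVP, usually to within 0.4 kcal/mol, that span's farthest reach from its median; it is the shift's spread that the margin measures: how near either level comes to the true value is another matter. This step by the rule: -39.1 kcal/mol plus 1.3 kcal/mol comes to -37.8 kcal/mol; at B3LYP-D3(BJ)/def2-TZVP the calculation gives -37.9 kcal/mol; the difference, 0.1 kcal/mol, is inside the margin.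

How often such an estimate holds was counted on some computed cases of the class; for further cases it may hold less often.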